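How high is the barrier of the cycloaddition `[N-:4]=[N+:7]=[O:8].CC(=O)O[CH:6]=[C:3](C)C>>CC(=O)O[C@@H:6]1[N:4]=[N:7][O:8][C:3]1(C)C`, and how far does that number shift from one setting to the next?

The ring of the reacting atoms at the saddle point holds five atoms: N4, N7, O8, C3 and C6. Three of them come from the chain `[N-:4]=[N+:7]=[O:8]` and two from the alkene `CC(=O)O[CH:6]=[C:3](C)C`. In the chain, N4 stands at one end with a formal negative charge, N7 stands in the middle with a formal positive charge, and O8 stands at the other end, uncharged and double-bonded to N7. In the alkene, C3 and C6 share the double bond. C6 carries one hydrogen and the oxygen of the acetate group, and C3 carries two methyl groups.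

The product `CC(=O)O[C@@H:6]1[N:4]=[N:7][O:8][C:3]1(C)C` shows how the ends pair up: O8 is bonded to C3, and N4 is bonded to C6. Each end of the chain thus takes one alkene carbon as a new partner. The product is a ring of five atoms, running C6, N4, N7, O8, C3 and back to C6, and it carries no formal charge. N4-N7 is drawn as a double bond on both sides of the arrow. O8 now has two single bonds, to N7 and to C3. C3 bears O8, C6 and the two methyl groups, and C6 bears N4, C3, the hydrogen and the acetate oxygen. The acetate group and the two methyl groups stay on their carbons, and no bond breaks. The step has one saddle point, and the question of height is asked of that structure.

Energies are electronic, at B3LYP-D3(BJ)/def2-SVP; the barrier is counted from the complex of the two partners; each number in a solvent rests on single points at the gas-phase geometries and is set against the gas phase; 0.5 kcal/mol or less counts as about the same. For this step the calculation finds a barrier of 29.8 kcal/mol in the gas phase. The conductor-like model lowers the barrier by 1.2 kcal/mol in acetonitrile and lowers it by 0.6 kcal/mol in toluene. SMD lowers the barrier by 2.1 kcal/mol in acetonitrile and lowers it by 0.9 kcal/mol in toluene. The two continuum models part most for acetonitrile: SMD gives a barrier 0.9 kcal/mol lower than the conductor-like model. Charges are IAO charges. The labelled atoms are the two nitrogens N4 and N7 and the oxygen O8 of the chain and the two alkene carbons C3 and C6; at them O8-C3 forms, N4-C6 forms, O8-N7 drops to a single bond and C3-C6 drops to a single bond. Signs aside, the labelled atoms bear about as much charge at the transition state as at the reactant end of the path. Take 100 steps computed alike whose labelled atoms bear about as much charge, signs aside, at the transition state: acetonitrile in the conductor-like model lowers the barrier in 51 of them, leaves it about the same in 33 and raises it in 16; this step is among the 51 with the lower barrier; in SMD acetonitrile lowers this step's barrier.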